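Which bonds have to be made and broken on the way from left to right in `C/[N:2]=[C:8](\c1ccc(C2OCCO2)cc1)[N:9]=[N+:3]=[N-:1]>>C[n:2]1[c:8](-c2ccc(C3OCCO3)cc2)[n:9][n:3][n:1]1`?

As drawn, from left to right, this step is an azide-tetrazole ring closure.

N2-N1 forms, and it is the one new bond of the step. No bond is lost outright. N2-C8, C8-N9, N9-N3 and N3-N1 keep their atoms joined and change in character.

What is the starting molecule? It is an imidoyl azide. C8 is joined by a double bond to N2 and by single bonds to N9 and to a benzene ring. N2 bears a methyl group, drawn trans to the azide across N2-C8. The azide is the chain N9, N3, N1, with a formal plus charge on N3 and a formal minus charge on N1, and N3-N1 is drawn as a double bond.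

What else does the molecule carry? The benzene ring has a second substituent para to C8: a dioxolane ring, five-membered with two oxygens, attached through its acetal carbon. Neither ring holds a labelled atom, and none of their bonds changes.

Which atoms meet? The chain N2, C8, N9, N3, N1 has N2 at one end and N1 at the other, so a bond between these two closes a ring.

What is new in the product? The product is a tetrazole, a five-membered ring of four nitrogens and one carbon. N2 now bears the methyl group and is bonded to both N1 and C8, C8 keeps the benzene ring, and the formal charges of the azide are gone.

Barriers from the reactant at its lowest located minimum, in electronic energy, in the gas phase, on geometries optimised at B3LYP-D3(BJ)/def2-SVP. This step's barrier is 13.0 kcal/mol at B3LYP-D3(BJ)/def2-SVP and 13.8 kcal/mol at ωB97M-V/def2-TZVP: it moves by +0.8 kcal/mol. The class's own record, 355 steps computed alike: a median move of -0.4 kcal/mol, eight of ten from -1.0 kcal/mol to +0.8 kcal/mol: this step lies at the upper edge of that span. Between B3LYP-D3(BJ)/def2-SVP and ωB97M-V/def2-TZVP the class's median move is small, -0.4 kcal/mol: on a next step of this class computed alike it is the allowance that counts: 1.2 kcal/mol around the barrier at B3LYP-D3(BJ)/def2-SVP with the median added, as in eight of ten or more of these steps. This step's own sum, 12.6 kcal/mol, misses its barrier at ωB97M-V/def2-TZVP by 1.2 kcal/mol: within the allowance.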